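`C[C:5](O)([CH:6]=O)[C:4](C)(C)[CH3:8]`

Look at the ring of reacting atoms at the saddle point, four atoms in all: C4, C5, C6 and C8. They belong to this reaction: `C[C:5](O)([CH:6]=O)[C:4](C)(C)[CH3:8]>>C[C:5](O)=[C:4](C)C.O=[CH:6][CH3:8]`.

What do you see on the left? C5 carries a methyl group, a hydroxyl group, the aldehyde carbon C6 and C4. C4 carries three methyl groups, and one of them is C8. And on the right? Two molecules. C8 is now bonded to C6, which is still an aldehyde carbon, and C5 and C4 are joined by a double bond, with the hydroxyl group still on C5. Which bonds change, then? C8-C6 forms. C5-C6 breaks, and C4-C8 breaks. C5-C4 rises to a double bond.

Where do the energies come from? The saddle point and the minima on both sides were optimised at B3LYP-D3(BJ)/def2-SVP in the gas phase, and every other level here is a single point on those geometries. That leaves two open questions for you. How high is the barrier at each level? And how far does each level stand from the geometry's own?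

Unless something else is named, an energy here is an electronic energy at B3LYP-D3(BJ)/def2-SVP in the gas phase, and a barrier is counted from the minimum at the reactant end of the path. The optimisation's own level comes out with a barrier in electronic energy above the minimum at the reactant end of the path at B3LYP-D3(BJ)/def2-SVP in the gas phase that comes to 75.1 kcal/mol. The three single points come next, one at a time. The opening one delivers a barrier in electronic energy above the minimum at the reactant end of the path at B3LYP/def2-SVP//B3LYP-D3(BJ)/def2-SVP in the gas phase that comes to 75.1 kcal/mol. The second delivers a barrier in electronic energy above the minimum at the reactant end of the path at M06-2X/def2-TZVP//B3LYP-D3(BJ)/def2-SVP in the gas phase that comes to 78.8 kcal/mol. The third delivers a barrier in electronic energy above the minimum at the reactant end of the path at ωB97M-V/def2-TZVP//B3LYP-D3(BJ)/def2-SVP in the gas phase that comes to 78.8 kcal/mol.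

Now the reaction energies, in the same order of levels. You start from an 11.6 kcal/mol reaction energy in electronic energy between the minima at the two ends of the path at B3LYP-D3(BJ)/def2-SVP in the gas phase. The opening single point brings a 5.9 kcal/mol reaction energy in electronic energy between the minima at the two ends of the path at B3LYP/def2-SVP//B3LYP-D3(BJ)/def2-SVP in the gas phase. The second brings a 15.2 kcal/mol reaction energy in electronic energy between the minima at the two ends of the path at M06-2X/def2-TZVP//B3LYP-D3(BJ)/def2-SVP in the gas phase. The third brings a 15.8 kcal/mol reaction energy in electronic energy between the minima at the two ends of the path at ωB97M-V/def2-TZVP//B3LYP-D3(BJ)/def2-SVP in the gas phase.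

What about the shifts in the barrier? Take the single points in that order once more. For the opening one, set against B3LYP-D3(BJ)/def2-SVP, B3LYP/def2-SVP//B3LYP-D3(BJ)/def2-SVP moves the barrier, counted from the minimum at the reactant end of the path, by 0.0 kcal/mol, which counts as about the same, both in electronic energy in the gas phase. For the second, set against B3LYP-D3(BJ)/def2-SVP, M06-2X/def2-TZVP//B3LYP-D3(BJ)/def2-SVP raises the barrier, counted from the minimum at the reactant end of the path, by 3.7 kcal/mol, both in electronic energy in the gas phase. And for the third, set against B3LYP-D3(BJ)/def2-SVP, ωB97M-V/def2-TZVP//B3LYP-D3(BJ)/def2-SVP raises the barrier, counted from the minimum at the reactant end of the path, by 3.7 kcal/mol, both in electronic energy in the gas phase.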